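Study notes on one four-membered ring. The step as drawn: `O=[C:7]1[CH:5]=[C:9](C(F)(F)F)[C@@H:4]1c1ccoc1>>O=[C:7]=[CH:5]/[C:9](C(F)(F)F)=[CH:4]\c1ccoc1`.

The forecaster pictured a single concerted event in the ring, with nothing else made or broken along the way. As drawn, from left to right, this step is an electrocyclic ring opening of a cyclobutenone to a vinylketene.

First, what the drawing alone gives. The ring atoms are C7, C5, C9 and C4. C7 carries the carbonyl oxygen, C9 carries the trifluoromethyl group, and C4 carries the furyl ring and one hydrogen. C5 has one hydrogen as well, on both sides of the arrow. Both sides hold the same atoms. C7-C4 breaks, C7-C5 rises to a double bond, C9-C4 rises to a double bond, and C5-C9 drops to a single bond. On the right the chain runs from the oxygen through C7 and C5 to C9, then on to C4. C7 is now the middle carbon of the ketene unit.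

On the height of the climb, the forecaster judged the furyl ring on C4 to matter most. It reasoned that C4 would develop partial radical or allylic character as C7-C4 stretched. The furyl ring should spread that character out and lower the barrier. In the forecaster's view the right-hand structure would also gain from the furyl ring being conjugated with the new double bond. The trifluoromethyl group on C9 should have a small effect, because the double bond at that carbon would merely be shifting. The forecaster expected that group to raise the barrier slightly at most. The carbonyl oxygen should help by turning C7 into a ketene carbon. The forecaster concluded that the barrier would lie clearly below that of a plain cyclobutene opening.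

On the geometry, the forecaster expected C7-C4 to be clearly stretched from a normal single bond at the saddle point. It pictured the reorganisation of the pi electrons as partly accomplished there. It concluded that the transition state would be central.

Now the calculation, one thing at a time. How far does the ring bond stretch on the way to the top of the climb? The optimised structures show a C7-C4 distance of 1.59 Å at the reactant end of the path and a C7-C4 distance of 2.12 Å at the transition state. The forecast of 2.10 Å for C7-C4 was 0.02 Å too short, which counts as a hit.

Where do the four changing bonds stand at that point? A note to self on the next numbers: bond orders are Wiberg bond orders in the IAO basis and charges are IAO charges, at B3LYP-D3(BJ)/def2-SVP. The ring bond shows C7-C4 with a bond order of 0.40 at the transition state, and C7-C4 has covered 57% of the way to its product bond order. The remaining three bonds show C7-C5 with a bond order of 1.29, C9-C4 with a bond order of 1.25 and C5-C9 with a bond order of 1.46.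

Next, the overall look of the event. The blind forecast that the transition state would be central holds: this is a central transition state. The path has a single stage.

That leaves the energies, and their convention has to be written down now. Unless something else is named, an energy here is an electronic energy at PBE0-D3(BJ)/def2-TZVP on geometries from B3LYP-D3(BJ)/def2-SVP in the gas phase, and a barrier is counted from the minimum at the reactant end of the path. Between the two ends the calculation has a reaction energy in electronic energy between the minima at the two ends of the path at PBE0-D3(BJ)/def2-TZVP//B3LYP-D3(BJ)/def2-SVP in the gas phase that comes to -6.4 kcal/mol.

What does a surrounding medium do to the climb? Two media were tried, each with two continuum models. Going from the gas phase to a conductor-like polarizable continuum model of toluene at B3LYP-D3(BJ)/def2-SVP, in electronic energy, moves the barrier, counted from the minimum at the reactant end of the path, by 0.8 kcal/mol, which counts as about the same. Going from the gas phase to the SMD (solvation model based on density) continuum model of toluene at B3LYP-D3(BJ)/def2-SVP, in electronic energy, raises the barrier, counted from the minimum at the reactant end of the path, by 1.1 kcal/mol. The next pair belongs to the second medium. Going from the gas phase to a conductor-like polarizable continuum model of acetonitrile at B3LYP-D3(BJ)/def2-SVP, in electronic energy, raises the barrier, counted from the minimum at the reactant end of the path, by 1.3 kcal/mol. Going from the gas phase to the SMD (solvation model based on density) continuum model of acetonitrile at B3LYP-D3(BJ)/def2-SVP, in electronic energy, raises the barrier, counted from the minimum at the reactant end of the path, by 1.7 kcal/mol.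

How high is the top itself, and how much does it depend on the method? With the saddle point and the minima on both sides kept as optimised at B3LYP-D3(BJ)/def2-SVP, the barrier in electronic energy above the minimum at the reactant end of the path in the gas phase comes to 25.7 kcal/mol at B3LYP-D3(BJ)/def2-SVP, 26.5 kcal/mol at B3LYP/6-31G(d), 29.9 kcal/mol at M06-2X/6-31G(d), 30.1 kcal/mol at ωB97X-D/def2-TZVP and 27.2 kcal/mol at PBE0-D3(BJ)/def2-TZVP. The blind forecast of 27.0 kcal/mol for the barrier in electronic energy above the minimum at the reactant end of the path at PBE0-D3(BJ)/def2-TZVP//B3LYP-D3(BJ)/def2-SVP in the gas phase was 0.2 kcal/mol too low, which counts as a hit.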